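`FC(F)(F)[C:2]([CH:6]=[CH2:8])=[CH2:7].O=C[C:1](Br)=[CH2:9]`

Notes to self: two dienes, one change. The alkene `[CH2:9]=[C:1](Br)C=O` carries bromine and an aldehyde group on C1, and C9 is a bare methylene end. The diene ends are C7 and C8. Two bonds form, C8-C9 and C7-C1, so a ring of six atoms closes. C2-C7, C6-C8 and C1-C9 drop to single bonds and C6-C2 rises to a double bond. The change sits on C2: a trifluoromethyl group in `[CH2:8]=[CH:6][C:2](=[CH2:7])C(F)(F)F`, a methyl group in `[CH2:8]=[CH:6][C:2](=[CH2:7])C`. C2 forms no new bond itself, but it stands directly next to C7, which does.

The forecaster reasoned that the alkene would accept electrons from the diene. It argued that the barrier would fall as the diene grew richer and rise as it grew poorer. A methyl group on C2 should act as a mild donor to the diene. A trifluoromethyl group should pull density out of the diene, and that pull should widen the separation from the accepting orbital of the alkene. The forecaster expected the methyl member to have the lower barrier, and it expected the gap to come mainly from swapping a weak donor for a strong acceptor.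

The level is ωB97M-V/def2-TZVP//B3LYP-D3(BJ)/def2-SVP in the gas phase and the energies are given in electronic energy, unless something else is named; a barrier is counted from the separated molecules. Each member's transition state is the exo one; the endo paths are not compared here. The blind forecast that the methyl member would have the lower barrier does not hold: the barrier in electronic energy above the separated molecules at ωB97M-V/def2-TZVP//B3LYP-D3(BJ)/def2-SVP in the gas phase for the trifluoromethyl member, 15.8 kcal/mol, is lower than that for the methyl member, 17.0 kcal/mol. As for size, the blind forecast of 3.0 kcal/mol for the gap by which the methyl member would lie below the other, both barriers taken in electronic energy above the separated molecules at ωB97M-V/def2-TZVP//B3LYP-D3(BJ)/def2-SVP in the gas phase, came out 4.2 kcal/mol too large. Counted member against member, the barrier in electronic energy above the separated molecules at ωB97M-V/def2-TZVP//B3LYP-D3(BJ)/def2-SVP in the gas phase of the trifluoromethyl member lies 1.2 kcal/mol below that of the methyl member.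

Now the saddle points, bond by bond. Start at C7, the diene end beside the varied group: C7-C1 at the transition state of the methyl member, 2.63 Å, is longer than that bond at the transition state of the trifluoromethyl member, 2.58 Å. Then C8-C9, at the other diene end: C8-C9 at the transition state of the methyl member, 2.01 Å, is shorter than that bond at the transition state of the trifluoromethyl member, 2.05 Å.

For how far the bonds have come, by bond order is meant the Wiberg bond order in the IAO basis, at B3LYP-D3(BJ)/def2-SVP. Within each member, C8-C9 is further along than C7-C1 at the transition state of the trifluoromethyl member, and at the transition state of the methyl member, C7-C1 is less advanced than C8-C9. Across the pair, the mean share of their change in bond order that the two forming bonds have made at the transition state of the methyl member, 34%, and that at the transition state of the trifluoromethyl member, 33%, are about the same. The transition state is early in both members. How evenly the two bonds change comes as a synchronicity of 0.57 at the transition state of the methyl member and a synchronicity of 0.62 at the transition state of the trifluoromethyl member.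

Where the step ends: the reaction energy in electronic energy between the separate, relaxed molecules of the two sides at ωB97M-V/def2-TZVP//B3LYP-D3(BJ)/def2-SVP in the gas phase for the trifluoromethyl member, -51.9 kcal/mol, is lower than that for the methyl member, -49.7 kcal/mol. Closing note on the barriers: the barrier in electronic energy above the separated molecules at B3LYP-D3(BJ)/def2-SVP in the gas phase for the methyl member, 9.1 kcal/mol, and that for the trifluoromethyl member, 8.3 kcal/mol, are about the same.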